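In `CCC/[CH:2]=[CH:9]/[CH2:7][N:8]=[N+:5]=[N-:6]>>CCC[C@@H:2]([CH:9]=[CH2:7])[N:6]=[N+:5]=[N-:8]`, which bonds change, and how high is the climb?

The bond to be made is N6-C2, and the bond to be broken is N8-C7. Read the left side atom by atom: C7 is a methylene carbon holding N8, the azide chain runs N8, N5, N6, and C2 carries the propyl group and is double-bonded to C9. On the right, N6 is bonded to C2, N8 is the free end of the azide chain, and C7 is the methylene end of a carbon-carbon double bond. So C7-C9 rises to a double bond and C9-C2 drops to a single bond. The step drawn here, read from left to right, is a [3,3]-sigmatropic shift of an allylic azide (Winstein rearrangement).

That leaves several open questions. Does one stage carry all these changes? How long are the two bonds at the saddle point, and which has travelled further? Does charge move onto N6 as it reaches C2? How high is the barrier, and where does the step end?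

Begin with the shape of the path. In the calculation, the path has a single stage, and the saddle point is central. The two reacting contacts stand at 2.12 Å for N6-C2 and 2.12 Å for N8-C7 at the transition state. For scale, the end points have N8-C7 at 1.48 Å at the reactant end of the path and N6-C2 at 1.49 Å at the product end of the path.

Do those lengths tell us how far each bond has come? Bond orders speak to that. By bond order is meant the Wiberg bond order in the IAO basis, by charge the IAO charge, at B3LYP-D3(BJ)/def2-SVP. The saddle point has N6-C2 with a bond order of 0.34 at the transition state and N8-C7 with a bond order of 0.35. N6-C2 has covered 37% of the way to its product bond order, and N8-C7 has covered 63% of the way to its product bond order. N8-C7 is further along than N6-C2 at the transition state. The two forming and breaking bonds have made 50% of their change in bond order on average at the transition state, and the structure has a synchronicity of 0.74 at the transition state.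

Now the charge question. The calculation has a charge of -0.20 e on N6 at the reactant end of the path and a charge of -0.31 e on N6 at the transition state. Its partner C2 shows a charge of -0.11 e on C2 at the reactant end of the path and a charge of -0.01 e on C2 at the transition state.

Last comes the energy. Unless something else is named, an energy here is a free energy (harmonic, 1 M) at ωB97M-V/def2-TZVP on geometries from B3LYP-D3(BJ)/def2-SVP in the gas phase, and a barrier is counted from the minimum at the reactant end of the path. The climb comes out as a 26.5 kcal/mol barrier in free energy (harmonic, 1 M) above the minimum at the reactant end of the path at ωB97M-V/def2-TZVP//B3LYP-D3(BJ)/def2-SVP in the gas phase. The step closes with a -0.1 kcal/mol reaction energy in free energy (harmonic, 1 M) between the minima at the two ends of the path at ωB97M-V/def2-TZVP//B3LYP-D3(BJ)/def2-SVP in the gas phase.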